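`C[C:6](=O)[C@:3]1(C)[CH:2]=[CH:7][C:5](c2ccccn2)=[CH:8]1>>C[C:6](=O)[C@H:2]1[C:3](C)=[CH:8][C:5](c2ccccn2)=[CH:7]1`

`C[C:6](=O)[C@@:3]1(C)[CH:2]=[CH:7][C:5](C)=[CH:8]1>>C[C:6](=O)[C@@H:2]1[C:3](C)=[CH:8][C:5](C)=[CH:7]1`

One class holds both reactions shown: taken from left to right as drawn, either one is a [1,5]-sigmatropic shift of an acyl group around a cyclopentadiene ring.

What stays the same in both reactions is a five-membered carbon ring carrying an acetyl group and a methyl group. On the left-hand side of the 2-pyridyl member and of the methyl member, ring atom C3 bears both of these groups, the acetyl group through its carbonyl carbon C6, and it is joined in the ring to C2 and C8. On the right-hand side the acetyl group stands on C2, which also bears a hydrogen atom, and C3 bears the methyl group alone. The right-hand side has the new bond C6-C2, and C6-C3 is lost. C3-C8 and C7-C5 each rise to a double bond, and C2-C7 and C5-C8 each drop to a single bond. The one group that differs between the members stands on C5: a 2-pyridyl group, bonded through the ring carbon next to its nitrogen, in the 2-pyridyl member, and a methyl group in the methyl member. On both sides of each reaction C5 is an end of C7-C5 and of C5-C8, and C5 is separated from C2 by C7 and from C3 by C8.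

Which member has the lower, that is the more negative, reaction energy is said only for differences above 1.0 kcal/mol; the reaction energies compared come from the single level B3LYP-D3(BJ)/def2-SVP, for the gas phase; for both members the reaction energy is taken between the reactant and the product, each at its lowest located minimum, right-hand side less left-hand side; the structures of reactants and products were optimised once, at B3LYP-D3(BJ)/def2-SVP, and their harmonic frequencies come from that level too; zero-point correction means adding, for each molecule, the energy that its harmonic vibrations keep at absolute zero. For the reaction energy in electronic energy the calculation returns -2.5 kcal/mol for the 2-pyridyl member and -1.3 kcal/mol for the methyl member; the 2-pyridyl member's reaction energy is the lower of the two, by 1.2 kcal/mol. In the zero-point-corrected energy the reaction energy of the 2-pyridyl member is -2.7 kcal/mol and that of the methyl member -1.7 kcal/mol; neither is named as the lower, since 1.0 kcal/mol is too close to call. Run the methyl member's reaction forwards and the 2-pyridyl member's backwards, on paper: the energy of that exchange is the methyl member's reaction energy less the 2-pyridyl member's. The shifts from electronic energy to the zero-point-corrected energy are -0.2 kcal/mol (the 2-pyridyl member) and -0.4 kcal/mol (the methyl member); the difference between the two changes by 0.2 kcal/mol, from +1.2 kcal/mol to +1.0 kcal/mol. For this class the count runs over 126 pairs, which draw on 121 reactions: a reaction energy shifts by 0.2 kcal/mol in the median, a difference by 0.1 kcal/mol (sizes only); eight in ten differences change by 0.2 kcal/mol at most; 60 pairs can be ranked in electronic energy, and in the zero-point-corrected energy the ranking is unchanged in 56, reversed in none and lost, as too close, in 4; this pair was itself counted. Looking ahead to the next pair of this class, no correction is applied: the difference in electronic energy is taken over in the zero-point-corrected energy, and eight times out of ten that misses by 0.2 kcal/mol or less; the lower member stays the lower in 56 of 60 pairs that can be ranked; single reaction energies are shifted at least twice as much, 0.2 kcal/mol against 0.1 kcal/mol in the median; what is measured is the change of the kind of energy, not the error of the harmonic treatment. The rule, applied to this pair, misses by 0.2 kcal/mol, within the 0.2 kcal/mol allowed; the ranking that can be given in electronic energy, with the 2-pyridyl member lower, is too close to call in the zero-point-corrected energy.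

How often such an estimate holds was counted on some computed cases of the class; for further cases it may hold less often.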